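Look at `N[C:9](=O)[CH:2](N)[C:5](N)=[O:4]` with me and read it as drawn. The central carbon C2 carries a hydrogen, an amino group and two carboxamide groups. One amide carbon is C9. The other is C5, which is double-bonded to the oxygen O4. Both amide carbons hang on the same atom, C2.

Now look at the product, `N[C:9](=O)[O:4]/[C:5](N)=[CH:2]/N`. What has moved? The whole carbamoyl group around C9 has left carbon and sits on oxygen. The bond C9-C2 breaks and the bond C9-O4 forms. The bond C5-O4 drops to a single bond, and C5-C2 rises to a double bond. One bond forms, one breaks, and the two between them trade their order. At the saddle point the reacting atoms C9, C2, C5 and O4 form a ring of four atoms.

The saddle point and the minima on both sides of it were optimised at B3LYP-D3(BJ)/def2-SVP in the gas phase. Every other level named below is a single point on those structures.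

What do you want to know from here? How high is the climb for this shift of a carbamoyl group? And how does that height move when you change the level and leave the structures alone?

You need a convention to start with: energies are given in electronic energy at B3LYP-D3(BJ)/def2-SVP in the gas phase, unless something else is named, and a barrier is counted from the minimum at the reactant end of the path.

Take the barriers one level after another: keeping the structures of the saddle point and of the minima on both sides as B3LYP-D3(BJ)/def2-SVP gave them, the barrier in electronic energy above the minimum at the reactant end of the path in the gas phase is 71.0 kcal/mol at B3LYP-D3(BJ)/def2-SVP, 71.4 kcal/mol at M06-2X/def2-TZVP and 71.1 kcal/mol at ωB97M-V/def2-TZVP.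

Next, where does the path end? At the geometry's own level the product side comes out with a reaction energy of 29.0 kcal/mol in electronic energy between the minima at the two ends of the path at B3LYP-D3(BJ)/def2-SVP in the gas phase. The second level in our order yields a reaction energy of 25.2 kcal/mol in electronic energy between the minima at the two ends of the path at M06-2X/def2-TZVP//B3LYP-D3(BJ)/def2-SVP in the gas phase. From the third level you get a reaction energy of 27.9 kcal/mol in electronic energy between the minima at the two ends of the path at ωB97M-V/def2-TZVP//B3LYP-D3(BJ)/def2-SVP in the gas phase.

Now back to the barrier and its shifts against the geometry's own level, in the same order. For the second level, going from B3LYP-D3(BJ)/def2-SVP to M06-2X/def2-TZVP//B3LYP-D3(BJ)/def2-SVP, in electronic energy in the gas phase, moves the barrier, counted from the minimum at the reactant end of the path, by 0.3 kcal/mol, which counts as about the same. For the third, going from B3LYP-D3(BJ)/def2-SVP to ωB97M-V/def2-TZVP//B3LYP-D3(BJ)/def2-SVP, in electronic energy in the gas phase, moves the barrier, counted from the minimum at the reactant end of the path, by 0.1 kcal/mol, which counts as about the same.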